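In `CC(=O)[N:6]1[CH2:7][CH:5]=[C:4]1C(C)(C)C>>CC(=O)/[N:6]=[C:4](\C(C)(C)C)[CH:5]=[CH2:7]` one bond breaks, N6-C7, and the drawing marks no new connection between atoms. The reactant is drawn with a four-membered ring. That ring is built from N6, C7, C5 and C4; N6 carries the acetyl group and C4 carries the tert-butyl group. On the right-hand side the ring is gone, and an open chain runs from N6 through C4 and C5 to C7. Three further bonds are redrawn: N6-C4 rises to a double bond, C5-C7 rises to a double bond, and C4-C5 drops to a single bond.

The step drawn here, read from left to right, is a ring opening of N-acyl-2-azetines to N-acyl-1-azadienes.

One saddle point joins the two ends of this step, yet its barrier can be quoted as several numbers. How high is the barrier? From which starting point is it counted? What becomes of the figure when the same geometries are taken to other levels? And how far does a continuum medium move it?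

A convention comes first: the level is ωB97M-V/def2-TZVP//B3LYP-D3(BJ)/def2-SVP in the gas phase, the energies are given in electronic energy and a barrier is counted from the reactant at its lowest located minimum, unless something else is named. The calculation finds a barrier of 40.2 kcal/mol in electronic energy above the reactant at its lowest located minimum at ωB97M-V/def2-TZVP//B3LYP-D3(BJ)/def2-SVP in the gas phase.

The step has one reactant molecule, which leaves the question of which of its minima the count starts from. Taken from the minimum at the reactant end of the path, the count comes to a barrier of 40.2 kcal/mol in electronic energy above the minimum at the reactant end of the path at ωB97M-V/def2-TZVP//B3LYP-D3(BJ)/def2-SVP in the gas phase.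

The saddle point and its neighbouring minima can now be held fixed while the method changes. Across the levels on hand, the barrier in electronic energy above the reactant at its lowest located minimum in the gas phase, always with the saddle point and the minima on both sides as optimised at B3LYP-D3(BJ)/def2-SVP, comes to 37.2 kcal/mol at B3LYP-D3(BJ)/def2-SVP, 35.7 kcal/mol at B3LYP-D3(BJ)/6-31G(d), 42.1 kcal/mol at M06-2X/def2-TZVP, 43.6 kcal/mol at ωB97X-D/def2-SVP and 40.2 kcal/mol at ωB97M-V/def2-TZVP. Each other level can also be set against the level at which the geometries were optimised. Taking these one at a time, in electronic energy in the gas phase, the change from B3LYP-D3(BJ)/def2-SVP to B3LYP-D3(BJ)/6-31G(d)//B3LYP-D3(BJ)/def2-SVP lowers the barrier, counted from the reactant at its lowest located minimum, by 1.5 kcal/mol. Next, in electronic energy in the gas phase, the change from B3LYP-D3(BJ)/def2-SVP to M06-2X/def2-TZVP//B3LYP-D3(BJ)/def2-SVP raises the barrier, counted from the reactant at its lowest located minimum, by 4.9 kcal/mol. In the same way, in electronic energy in the gas phase, the change from B3LYP-D3(BJ)/def2-SVP to ωB97X-D/def2-SVP//B3LYP-D3(BJ)/def2-SVP raises the barrier, counted from the reactant at its lowest located minimum, by 6.4 kcal/mol.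

Last comes the surrounding medium, treated through two continuum models for each of two solvents. With the first solvent, going from the gas phase to a conductor-like polarizable continuum model of toluene at B3LYP-D3(BJ)/def2-SVP, in electronic energy, moves the barrier, counted from the reactant at its lowest located minimum, by 0.2 kcal/mol: the two values count as about the same. In the second model of that solvent, going from the gas phase to the SMD (solvation model based on density) continuum model of toluene at B3LYP-D3(BJ)/def2-SVP, in electronic energy, moves the barrier, counted from the reactant at its lowest located minimum, by 0.6 kcal/mol: the two values count as about the same. Turning to the other solvent, going from the gas phase to a conductor-like polarizable continuum model of acetonitrile at B3LYP-D3(BJ)/def2-SVP, in electronic energy, moves the barrier, counted from the reactant at its lowest located minimum, by 0.3 kcal/mol: the two values count as about the same. In its second model, going from the gas phase to the SMD (solvation model based on density) continuum model of acetonitrile at B3LYP-D3(BJ)/def2-SVP, in electronic energy, moves the barrier, counted from the reactant at its lowest located minimum, by 0.3 kcal/mol: the two values count as about the same.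

Where does the step lead?

The step ends with a reaction energy of -2.9 kcal/mol in electronic energy between the minima at the two ends of the path at ωB97M-V/def2-TZVP//B3LYP-D3(BJ)/def2-SVP in the gas phase.

It also has a reaction energy of -3.9 kcal/mol in electronic energy between the minima at the two ends of the path at B3LYP-D3(BJ)/def2-SVP in the gas phase.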